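What could a forecaster see ahead of any calculation, and what could it not see? It had the drawn structures, the list of bonds that change, the method and the medium; it had no energy, no distance and no bond order. The reaction as drawn is `C/N=[C:8](/N)[C:7](=[O:6])[CH:4](C)C>>[O+:6]#[C-:7].C/N=[C:8](/N)[CH:4](C)C`. Reading the left side, C7 is a carbonyl carbon bound to O6, to C4 and to C8. C4 carries two methyl groups and a hydrogen, and C8 carries an imino nitrogen and an amino nitrogen. The bonds C4-C7 and C7-C8 break, C4-C8 forms, and C7 leaves with O6 as carbon monoxide. The right side holds that small molecule and a fragment in which C4 now sits directly on C8.

What could be reasoned from this alone? The forecaster pictured C4 moving from C7 to C8 within one tight three-centre array. It reasoned that breaking two carbon-carbon single bonds while forming only one would be costly. The forecaster thought that the cramped cyclic geometry would add to that cost. It argued that the two methyl groups should make C4 a reasonably good migrating group. The forecaster reasoned that the nitrogen lone pairs should help C8 accept the incoming carbon. Those two aids were thought to take only a part of the cost away. The forecaster pictured C4 roughly midway between C7 and C8, with the new bond still long and C7-C8 clearly stretched. It concluded that the transition state should be central.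

Three things now have to be known: the height of the climb, the distances at the saddle point, and how far each bond has come. A height means nothing until its zero is fixed, and one convention has to come ahead of any energy: barriers are counted from the minimum at the reactant end of the path; unless something else is named they are given in electronic energy, in the gas phase, at ωB97M-V/def2-TZVP//B3LYP-D3(BJ)/def2-SVP. On that footing the calculation arrives at a barrier of 86.7 kcal/mol in electronic energy above the minimum at the reactant end of the path at ωB97M-V/def2-TZVP//B3LYP-D3(BJ)/def2-SVP in the gas phase. The blind forecast of 57.0 kcal/mol for the barrier in electronic energy above the minimum at the reactant end of the path at ωB97M-V/def2-TZVP//B3LYP-D3(BJ)/def2-SVP in the gas phase lies 29.7 kcal/mol under the calculated value. And what separates the two ends of the step? Here the answer is a reaction energy of 1.5 kcal/mol in electronic energy between the minima at the two ends of the path at ωB97M-V/def2-TZVP//B3LYP-D3(BJ)/def2-SVP in the gas phase.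

Now the distances, taken one bond at a time. The new bond has its reference at the far end of the path, so that end is the place to begin. The optimised structures give a C4-C8 distance of 1.53 Å at the product end of the path and a C4-C8 distance of 2.16 Å at the transition state. The forecast of 2.05 Å for C4-C8 is 0.11 Å shorter than the calculated value and counts as a hit. What about the bond between the carbonyl carbon and the nitrogen-bearing carbon? Here the path opens with a C7-C8 distance of 1.53 Å at the reactant end of the path and reaches a C7-C8 distance of 1.47 Å at the transition state. The forecast of 1.95 Å for C7-C8 is 0.48 Å longer than the calculated value. One distance is still open, the bond that C4 gives up, and it runs from a C4-C7 distance of 1.52 Å at the reactant end of the path to a C4-C7 distance of 2.28 Å at the transition state.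

Distances alone leave open how much bonding survives, and for that a measure must be named: by bond order is meant the Wiberg bond order in the IAO basis, by charge the IAO charge, at B3LYP-D3(BJ)/def2-SVP. The saddle point has C4-C8 with a bond order of 0.30 at the transition state, C4-C7 with a bond order of 0.32 and C7-C8 with a bond order of 1.01. On the oxygen side stands C7-O6 with a bond order of 2.03. Has charge moved on the three carbons? The calculation assigns C7 with a charge of 0.35 e at the reactant end of the path and C7 with a charge of 0.29 e at the transition state. For the migrating carbon the pair is C4 with a charge of -0.13 e at the reactant end of the path and C4 with a charge of -0.12 e at the transition state. For the terminus it is C8 with a charge of 0.21 e at the reactant end of the path and C8 with a charge of 0.23 e at the transition state.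

How far has each bond travelled at the top of the climb? C4-C8 has covered 31% of the way to its product bond order. C4-C7 has covered 67% of the way to its product bond order. C7-C8 has covered -11% of the way to its product bond order. On average the three forming and breaking bonds stand at 29% of their change in bond order. Does anything interrupt the path between its two ends? The path has a single stage. Which bond has gone furthest? C4-C7 is further along than C4-C8 at the transition state, and at the transition state, C7-C8 is less advanced than C4-C7. As to the look of the saddle point, the blind forecast that the transition state would be central does not hold: the transition state is early.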